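`C[CH:3]=[N+:5]=[N-:4].c1coc([C:9]#[CH:2])n1`

The bonds change in a ring of five atoms: C3, N5, N4, C2 and C9. The step, with labels on the reacting atoms: `C[CH:3]=[N+:5]=[N-:4].c1coc([C:9]#[CH:2])n1>>C[C@H:3]1[N:5]=[N:4][CH:2]=[C:9]1c1ncco1`. As drawn, from left to right, this step is a 1,3-dipolar cycloaddition of a diazo compound to an alkyne.

Reading the left side, for my own later use. In the diazo compound C3 carries the methyl group and one hydrogen and is joined to N5, the middle nitrogen, which has the formal plus charge. N4 is the end nitrogen, with the formal minus charge. In the alkyne C9 carries the ring with oxygen and nitrogen, and C2 carries one hydrogen.

The right side has a new ring. Going round it, C3 is bonded to N5, N5 to N4, N4 to C2, C2 to C9, and C9 back to C3. The methyl group is on C3 and the ring with oxygen and nitrogen is on C9. The right side carries no formal charges. Two bonds form, C3-C9 and N4-C2: the carbon end of the diazo unit meets the substituted alkyne carbon, and the end nitrogen meets the alkyne carbon with the hydrogen. C3-N5 drops to a single bond. C9-C2 is drawn triple on the left and double on the right.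

Conventions for these notes: the level is B3LYP-D3(BJ)/def2-SVP in the gas phase and the energies are given in electronic energy, unless something else is named; a barrier is counted from the complex of the two partners. The bond orders are of Wiberg's kind, in the IAO basis. In this calculation, along the path the bonds change in one stage.

Where on the path does the transition state lie? The transition state lies at 33% of the stretch of the path in which the bonds change. The atom pairs to look at there are C3 with C9 and N4 with C2: at 33% of the stretch of the path in which the bonds change the electronic energy at B3LYP-D3(BJ)/def2-SVP in the gas phase is 11.5 kcal/mol above the complex of the two partners, with C3-C9 at 2.28 Å (bond order 0.27), N4-C2 at 2.34 Å (0.25).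

How high is the barrier? The calculation gives an 11.5 kcal/mol barrier in electronic energy above the complex of the two partners at B3LYP-D3(BJ)/def2-SVP in the gas phase. Right beside it stands a 12.7 kcal/mol barrier in electronic energy above the complex of the two partners at ωB97M-V/def2-TZVP//B3LYP-D3(BJ)/def2-SVP in the gas phase.

How much of the change in the two forming bonds is done at the transition state? The two forming bonds have made 24% of their change in bond order at the transition state, on average: by that measure (under 40% early, over 60% late) it is early; where it lies on the way, in per cent of the stretch, is another measure.

The next stop on the path again concerns C3-C9 and N4-C2: at 74% of the stretch of the path in which the bonds change the electronic energy at B3LYP-D3(BJ)/def2-SVP in the gas phase is 18.8 kcal/mol below the complex of the two partners, with C3-C9 at 1.73 Å (bond order 0.85), N4-C2 at 1.90 Å (0.77). The path goes on beyond the point at 74% of that stretch: the energy there is still 37.4 kcal/mol above the minimum at the product end of the path. The step has a reaction energy of -56.2 kcal/mol in electronic energy between the minima at the two ends of the path at B3LYP-D3(BJ)/def2-SVP in the gas phase.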